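Student: In this chain with a methyl group at one end and a trifluoromethyl group at the other, which bonds change, and between which atoms?

Tutor: Let us read the groups off the drawing: `C/[CH:5]=[CH:1]/[CH:4]=[CH:9]/COC/[CH:8]=[CH:3]/C(F)(F)F>>C[C@@H:5]1[CH:1]=[CH:4][C@@H:9]2COC[C@H:8]2[C@@H:3]1C(F)(F)F`.

The step drawn here, read from left to right, is an intramolecular Diels-Alder reaction.

Start at the left end of the reactant. A methyl group sits on C5, which also bears one hydrogen and is joined by a double bond to C1. C1 is joined by a single bond to C4, and C4 by a double bond to C9, so the four carbons C5, C1, C4 and C9 form the diene. C1 and C4 each bear one hydrogen. C9 bears one hydrogen and a methylene group. That methylene group is bonded to the ether oxygen, the oxygen to a second methylene group, and this second methylene group to C8. C8 is joined by a double bond to C3, and C3 bears one hydrogen and the trifluoromethyl group. A tether of three atoms, methylene, oxygen, methylene, therefore links C9 to C8 within one molecule.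

Two bonds form. C5-C3 joins the carbon with the methyl group to the carbon with the trifluoromethyl group, and C9-C8 joins the two carbons that carry the tether. C5-C1 drops to a single bond, C4-C9 drops to a single bond, and C3-C8 drops to a single bond. C1-C4 rises to a double bond.

The product has a new six-membered carbon ring, with its one double bond between C1 and C4. A new five-membered ring holds the oxygen and shares C9-C8 with the carbon ring. C5 now bears the methyl group, C3 the trifluoromethyl group, and C9 and C8 a methylene group each; all four bear one hydrogen and are drawn as stereocentres.

B3LYP-D3(BJ)/def2-SVP, gas phase, for energies, geometries and harmonic frequencies alike; in this class one molecule passes through the saddle point, and both barriers count from the reactant at its lowest located minimum. The energy that vibrations keep at absolute zero, the zero-point energy, differs between starting point and saddle point: that difference is added. The barrier goes from 21.9 kcal/mol in electronic energy to 22.5 kcal/mol with zero-point energy: by +0.6 kcal/mol. Four in five of 338 counted reactions of the class show a correction from +0.4 kcal/mol to +1.1 kcal/mol, median +0.8 kcal/mol. What to try on a further reaction of the class: add 0.8 kcal/mol, allow a margin of 0.4 kcal/mol; at least four cases in five stayed inside that. For this reaction the sum is 22.7 kcal/mol, the computed barrier 22.5 kcal/mol: a gap of 0.2 kcal/mol, inside the margin.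

How often such an estimate holds was counted on some computed cases of the class; for further cases it may hold less often.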